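What sits on the reacting atoms as drawn? The reaction is `C[N+:3](O)([O-:9])[CH3:1]>>C[N:3](O)[O:9][CH3:1]`. The nitrogen N3 carries four groups: the methyl carbon C1, a second methyl group, a hydroxyl group and the oxygen O9.

The bonds that change in this step: a carbon-oxygen bond forms and a carbon-nitrogen bond breaks; the members of its class, steps that start from one molecule, drawn from a public data set and recomputed here, share this pattern. In the steps of one class the same bonds change and the same ones share an atom; the members have at most 10 non-hydrogen atoms.

What kind of molecule is the reactant? It is a small open-chain molecule of five non-hydrogen atoms, built around N3 as its one centre. N3 bears a formal positive charge and O9 a formal negative charge, so the molecule is neutral overall. O9 has N3 as its one neighbour, and C1 is a methyl carbon with N3 as its one neighbour among the non-hydrogen atoms.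

Which bonds change, and between which atoms? C1-N3 breaks and C1-O9 forms, so the methyl group C1 passes from N3 to O9, the atom next to it. At the saddle point, C1, N3 and O9 form a ring of three atoms.

What is new in the product? The new bond is C1-O9. O9 now bears C1 as well as N3 and has lost its formal charge, and N3 now bears three groups and is likewise uncharged.

Electronic energies in the gas phase, barriers from the minimum at the reactant end of the path; both levels on geometries from B3LYP-D3(BJ)/def2-SVP.

68.2 kcal/mol at M06-2X/def2-TZVP, 66.3 kcal/mol at ωB97M-V/def2-TZVP: this step's barrier moves by -1.9 kcal/mol between the two. The class's own record, 145 steps computed alike: a median move of -2.1 kcal/mol, eight of ten from -3.2 kcal/mol to +0.1 kcal/mol: this step lies inside that span. The class moves by -2.1 kcal/mol in the median, by less than its allowance; on a single step the median may help or not; what carries over to a next step computed alike is the barrier at M06-2X/def2-TZVP plus the class's median, with an allowance of 2.2 kcal/mol, as an estimate of the barrier at ωB97M-V/def2-TZVP: eight of ten or more of the counted steps lay inside. This step's own barriers, 68.2 kcal/mol at M06-2X/def2-TZVP and 66.3 kcal/mol at ωB97M-V/def2-TZVP, differ by 1.9 kcal/mol; once the median is added the distance is 0.2 kcal/mol (the sum: 66.1 kcal/mol): within the allowance. This step is one of the 145 steps counted.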